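`C[N+:1](C)([O-:9])[CH2:8][CH2:5]CC#N`

The bonds H5-O9, H5-C5 and C8-N1 are the ones to make and break in `C[N+:1](C)([O-:9])[CH2:8][CH2:5]CC#N>>C[N:1](C)[OH:9].N#CC[CH:5]=[CH2:8]`. As drawn, from left to right, this step is a Cope elimination.

What is the starting molecule? It is the amine oxide `C[N+:1](C)([O-:9])[CH2:8][CH2:5]CC#N`. N1 bears a formal positive charge and carries two methyl groups, O9 and the methylene carbon C8. O9, with a formal negative charge, is bonded to N1 alone. C8 is joined to C5, a methylene carbon that holds H5 and a cyanomethyl group.

What changes between these atoms? H5 passes from C5 to O9: H5-O9 forms and H5-C5 breaks. C8-N1 breaks as well, and C5-C8 rises to a double bond.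

What comes out? Two neutral molecules: the hydroxylamine `C[N:1](C)[OH:9]`, in which O9 bears the former H5, and the nitrile `[CH2:8]=[CH:5]CC#N`, with C8 as its terminal methylene end.

Each barrier stands above the reactant at its lowest located minimum; every barrier here is an electronic energy at B3LYP-D3(BJ)/def2-SVP; every structure stays as optimised in the gas phase; a solvent model changes the energy alone. In a conductor-like polarizable continuum model of acetonitrile this step's barrier is 24.4 kcal/mol; in the SMD (solvation model based on density) continuum model of acetonitrile it is 23.5 kcal/mol, a shift of -0.9 kcal/mol with the change of model. With 64 steps of this class counted, eight of ten shifts lie from -1.6 kcal/mol to -0.8 kcal/mol, around a median of -1.2 kcal/mol; this step, itself counted, lies within that span. Turning to a further step of this class, its barrier in the conductor-like model of acetonitrile less 1.2 kcal/mol stands for the one in the SMD model of acetonitrile; the margin on that is 0.4 kcal/mol, the span's greatest distance from the median; the margin tells how well the one model's barrier can stand in for the other's, nothing on either model's accuracy. Carried out on this step, the rule gives 24.4 kcal/mol less 1.2 kcal/mol, that is 23.2 kcal/mol, and the calculation in the SMD model of acetonitrile has 23.5 kcal/mol; the gap, 0.3 kcal/mol, lies inside the margin; without the 1.2 kcal/mol of the rule the gap is 0.9 kcal/mol. On the same geometries the more reliable ωB97M-V/def2-TZVP puts this step's gas-phase barrier 7.8 kcal/mol higher than B3LYP-D3(BJ)/def2-SVP does.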